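Notes to self on the formyl shift in `NC1=C(CC=O)C1`. What the forecaster could see: the two drawn structures, the list of bonds that change, the level and the medium. What it could not see: any energy, any length, any bond order from the calculation.

The structures, as drawn. The reactant `N[C:8]1=[C:4]([CH2:5][CH:7]=O)C1` is a three-membered ring with a double bond inside it, between C8 and C4. C8 carries the amino group. C4 carries a side chain, the methylene carbon C5 and then the aldehyde carbon C7. The product `N[C:8]1([CH:7]=O)C[C:4]1=[CH2:5]` is still a three-membered ring, but now C7 sits on C8 next to the amino group, and C5 has become an exocyclic methylene end on C4. So the bookkeeping is short: C8-C7 forms, C7-C5 breaks, C4-C5 rises to a double bond, and C8-C4 drops to a single bond. The aldehyde carbon walks from one end of the three-carbon unit C5, C4, C8 to the other. The reacting atoms C8, C4, C5 and C7 form a ring of four atoms at the transition state.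

Now the forecast, retold briefly. The forecaster reasoned that a shift of a carbon group across three atoms is not an easy process, so the barrier should not be small. It argued that the amino group on C8 could support an electron-poor C8, and that the aldehyde carbon could carry along the electrons of the breaking bond. The forecaster thought this push and pull would bring the barrier down relative to a shift without such groups. It also reasoned that the migrating carbon would have a constrained route across a small ring, so it expected the barrier to stay up in spite of that help. On geometry, the forecaster pictured the migrating carbon bridging the two ends at roughly equal distance. It expected both bonds to be clearly stretched, with the breaking one guessed a bit shorter than the forming one. For the position of the transition state, its guess was central.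

On to the calculation, geometry before energy. The saddle point is a proper one, with a single imaginary frequency of 801i cm-1. The forming bond is where I look next: the optimised structure has C8-C7 measuring 1.82 Å at the transition state, against C8-C7 measuring 1.50 Å at the product end of the path. The blind forecast of 2.25 Å for C8-C7 at the transition state came out 0.43 Å too long. The breaking bond starts as C7-C5 measuring 1.52 Å at the reactant end of the path, and the saddle point shows C7-C5 measuring 1.88 Å at the transition state. On that length, the forecast of 2.15 Å for C7-C5 came out 0.27 Å too long. Setting the two distances side by side, C7-C5 at the transition state, 1.88 Å, is longer than C8-C7, 1.82 Å. The guess that the breaking bond would be a bit shorter than the forming one did not hold.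

How far have the bonds come? A convention to note down for later: bond orders are Wiberg bond orders in the IAO basis and charges are IAO charges, at B3LYP-D3(BJ)/def2-SVP. The two bonds to the migrating carbon come out as C8-C7 with a bond order of 0.51 at the transition state and C7-C5 with a bond order of 0.53. The two bonds of the frame come out as C4-C5 with a bond order of 1.25 and C8-C4 with a bond order of 1.13. In terms of progress, C8-C7 stands at 50% of its change in bond order, and C7-C5 stands at 47% of its change in bond order. On average the two forming and breaking bonds stand at 48% of their change in bond order. The motion along the imaginary mode is split likewise: of the stretching of the two forming and breaking bonds in the imaginary mode, C8-C7 makes up 51%. Along the path the bonds change in one stage. As for where the saddle point lies, the blind forecast that the transition state would be central holds: the transition state is central.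

Charges, each beside its reactant value. The aldehyde carbon has a charge of 0.27 e on C7 at the reactant end of the path and a charge of 0.24 e on C7 at the transition state. The methylene carbon has a charge of -0.30 e on C5 at the reactant end of the path and a charge of -0.33 e on C5 at the transition state. The amino-bearing carbon has a charge of 0.11 e on C8 at the reactant end of the path and a charge of 0.10 e on C8 at the transition state.

Finally the energies. Convention, once: barriers are counted from the minimum at the reactant end of the path; unless something else is named they are given in electronic energy, in the gas phase, at M06-2X/def2-TZVP//B3LYP-D3(BJ)/def2-SVP. The step as a whole comes with a -10.9 kcal/mol reaction energy in electronic energy between the minima at the two ends of the path at M06-2X/def2-TZVP//B3LYP-D3(BJ)/def2-SVP in the gas phase. For the climb I noted three levels on the same structures. One gives a barrier of 49.2 kcal/mol in electronic energy above the minimum at the reactant end of the path at B3LYP-D3(BJ)/def2-SVP in the gas phase. Another gives a barrier of 49.0 kcal/mol in electronic energy above the minimum at the reactant end of the path at ωB97M-V/def2-TZVP//B3LYP-D3(BJ)/def2-SVP in the gas phase. The reference value for these notes is a barrier of 47.8 kcal/mol in electronic energy above the minimum at the reactant end of the path at M06-2X/def2-TZVP//B3LYP-D3(BJ)/def2-SVP in the gas phase. The blind forecast of 35.0 kcal/mol for the barrier in electronic energy above the minimum at the reactant end of the path at M06-2X/def2-TZVP//B3LYP-D3(BJ)/def2-SVP in the gas phase came out 12.8 kcal/mol too low.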